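Student: If a paper quotes a barrier for this ring opening, how far does that number depend on the level that produced it?

Tutor: Let us begin with the molecule itself, `C[C:5]1(N)[NH:2][NH:4][O:8][CH2:1]1`. It is a ring of five atoms as drawn: C5, N2, N4, O8 and C1. C5 carries a methyl group and an amino group and is bonded to N2 and to C1. C1 is a methylene carbon, joined on its other side to O8. N2 and N4 each bear one hydrogen, and N4 sits between N2 and O8.

Now look at the products, `C[C:5](N)=[CH2:1]` and `[H]/[N:2]=[NH+:4]/[O-:8]`. The ring has come apart into two molecules. C5-N2 breaks, and C1-O8 breaks. C5-C1 rises to a double bond, and this carbon fragment keeps the methyl and amino groups on C5. N4-N2 rises to a double bond in the other fragment, where N4 is drawn with a positive formal charge and O8 with a negative one. At the saddle point the reacting atoms form a ring of five atoms.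

How high is the climb to that saddle point, and how does the number move from one level to another? A convention comes before any figure: energies are given in electronic energy at B3LYP-D3(BJ)/def2-SVP in the gas phase, unless something else is named, and a barrier is counted from the minimum at the reactant end of the path. For the climb itself, with the saddle point and the minima on both sides kept as optimised at B3LYP-D3(BJ)/def2-SVP, the barrier in electronic energy above the minimum at the reactant end of the path in the gas phase comes to 35.0 kcal/mol at B3LYP-D3(BJ)/def2-SVP, 35.7 kcal/mol at B3LYP/def2-SVP, 46.6 kcal/mol at M06-2X/def2-TZVP and 45.9 kcal/mol at ωB97M-V/def2-TZVP.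

Take the other levels one at a time against the geometry's own. To start, set against B3LYP-D3(BJ)/def2-SVP, B3LYP/def2-SVP//B3LYP-D3(BJ)/def2-SVP moves the barrier, counted from the minimum at the reactant end of the path, by 0.7 kcal/mol, which counts as about the same, both in electronic energy in the gas phase. There the two ends of the path are separated by a reaction energy in electronic energy between the minima at the two ends of the path at B3LYP/def2-SVP//B3LYP-D3(BJ)/def2-SVP in the gas phase that comes to -0.5 kcal/mol, while the geometry's own level has a reaction energy in electronic energy between the minima at the two ends of the path at B3LYP-D3(BJ)/def2-SVP in the gas phase that comes to 1.8 kcal/mol.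

Next, set against B3LYP-D3(BJ)/def2-SVP, M06-2X/def2-TZVP//B3LYP-D3(BJ)/def2-SVP raises the barrier, counted from the minimum at the reactant end of the path, by 11.6 kcal/mol, both in electronic energy in the gas phase. The same single points yield a reaction energy in electronic energy between the minima at the two ends of the path at M06-2X/def2-TZVP//B3LYP-D3(BJ)/def2-SVP in the gas phase that comes to 10.6 kcal/mol.

As for the remaining level, set against B3LYP-D3(BJ)/def2-SVP, ωB97M-V/def2-TZVP//B3LYP-D3(BJ)/def2-SVP raises the barrier, counted from the minimum at the reactant end of the path, by 11.0 kcal/mol, both in electronic energy in the gas phase. What separates the two ends of the path there? The computed answer is a reaction energy in electronic energy between the minima at the two ends of the path at ωB97M-V/def2-TZVP//B3LYP-D3(BJ)/def2-SVP in the gas phase that comes to 9.2 kcal/mol.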